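`C(OC[C@@]1(c2[c:3]c(c(C=O)cc2OC(C(C)C)=O)OC[CH:8]=[CH2:2])OC1)(=O)c1ccccc1`

How high is the barrier when the radical carbon C3 on the benzene ring bonds to C8 of its own allyl group?

The step as drawn is `C(OC[C@@]1(c2[c:3]c(c(C=O)cc2OC(C(C)C)=O)OC[CH:8]=[CH2:2])OC1)(=O)c1ccccc1>>CC(C(Oc1cc(C=O)c2[c:3](c1[C@]1(COC(c3ccccc3)=O)OC1)[C@H:8]([CH2:2])CO2)=O)C`.

The reaction is a five-membered ring closure by an aryl radical on an allyl group.

Which bonds have to change? C8-C3 forms, and C2-C8 becomes single. No bond breaks in the drawing. In the reactant the unpaired electron is drawn on C3, and in the product it is drawn on C2, a terminal methylene carbon.

Which groups stand on or beside the reacting atoms? One ring neighbour of C3 carries the ether oxygen of the allyl group. The other carries the oxirane ring, which bears a benzoyloxymethyl group. C8 holds one hydrogen, C2 and the methylene carbon joined to that ether oxygen. The formyl group and the isobutyrate ester stand elsewhere on the benzene ring.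

How far apart are the two carbons at the saddle point, and what has become of the allyl double bond there? The computation yields C8-C3 at 2.32 Å in the transition structure, with C2-C8 measuring 1.35 Å at the saddle. The drawn double bond of the reactant appears as C2-C8 measuring 1.32 Å at the reactant end. In the new ring system, the two bonds come out as C8-C3 measuring 1.52 Å at the product end of the path and C2-C8 measuring 1.49 Å in the path's last minimum.

What remains is the energy of the step. For the numbers below, energies are gas-phase free energy (298 K, 1 atm, Grimme's treatment of low modes), measured from the minimum at the start of the path. Behind the energies and coordinates stands OrbMol v2, which is a neural network potential.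

The ring closure carries a barrier that comes to 3.0 kcal/mol. The balance of the step is a reaction energy that comes to -31.5 kcal/mol between the two end minima. The path was traced from one initial conformer. The potential approximates ωB97M-V/def2-TZVPD.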